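`FC(F)(F)C(F)(F)[C:7]#[C:1][CH2:2][O:5][CH:3]=[CH2:6]`

A pentafluoroethyl group sits on the alkyne carbon C7 in the reaction `FC(F)(F)C(F)(F)[C:7]#[C:1][CH2:2][O:5][CH:3]=[CH2:6]>>FC(F)(F)C(F)(F)[C:7]([CH2:6][CH:3]=[O:5])=[C:1]=[CH2:2]`. The step drawn here, read from left to right, is a propargyl Claisen-type [3,3]-sigmatropic rearrangement to an allene. The reactant is an ether with two different carbon arms on O5. One arm is a vinyl group: C3 bears one hydrogen and is doubly bonded to the terminal methylene carbon C6. The other arm is a propargyl unit: the methylene carbon C2 joins O5 to C1, and C1 is triply bonded to C7. C1 bears no substituent beyond C2 and C7. All the fluorines stand on the two carbons of the pentafluoroethyl group, two on the carbon attached to C7 and three on the terminal carbon. Six atoms take part: C7, C1, C2, O5, C3 and C6. They are joined as a chain in that order, with C7 and C6 at its two ends, and at the saddle point they form a ring of six atoms. The two ends become bonded: the new bond C6-C7 forms. Midway along the chain, O5-C2 breaks. The other four bonds of the chain change order. C3-O5 rises to a double bond, C6-C3 drops to a single bond, C2-C1 rises to a double bond, and C1-C7 goes from a triple to a double bond. In the product C7 bears the pentafluoroethyl group, C6 and a double bond to C1; C1 is the middle carbon of the allene, with C2 as its terminal methylene; C3 and O5 form an aldehyde group, attached through C6. Geometries from B3LYP-D3(BJ)/def2-SVP; on them electronic energies in the gas phase, barriers from the reactant at its lowest located minimum. 24.1 kcal/mol at B3LYP-D3(BJ)/def2-SVP, 25.1 kcal/mol at B3LYP-D3(BJ)/def2-TZVP: this step's barrier moves by +1.0 kcal/mol between the two. In its class, 112 steps computed alike, the same change comes to -1.1 kcal/mol in the median and to between -1.8 kcal/mol and +0.3 kcal/mol in eight of ten: this step lies over the upper end of that span. In eight of ten or more of these steps the class's median, added to the barrier at B3LYP-D3(BJ)/def2-SVP, gave the barrier at B3LYP-D3(BJ)/def2-TZVP to within 1.4 kcal/mol: on a next step of the class computed alike allow for that much. This step's own sum, 23.0 kcal/mol, misses its barrier at B3LYP-D3(BJ)/def2-TZVP by 2.1 kcal/mol: more than the allowance.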